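`Br[C:6]([CH:8]=[CH2:7])=[CH2:5].Fc1ccc([CH:1]=[O:9])cc1>>Fc1ccc([C@H:1]2[CH2:5][C:6](Br)=[CH:8][CH2:7][O:9]2)cc1`

`O=C[C:6]([CH:8]=[CH2:7])=[CH2:5].Fc1ccc([CH:1]=[O:9])cc1>>O=C[C:6]1=[CH:8][CH2:7][O:9][C@@H:1](c2ccc(F)cc2)[CH2:5]1`

Taken from left to right as drawn, the one reaction is a hetero-Diels-Alder reaction of a diene with a heterodienophile and so is the other.

One group is changed between the two drawings: the bromo member has a bromine atom on C6, and the formyl member has a formyl group on that atom. This formyl group is separate from the aldehyde carbon C1 of the partner molecule. On the left-hand side of each reaction stand two separate molecules. One is the diene, a chain of four carbons, C5, C6, C8 and C7, with double bonds C5-C6 and C8-C7. The other is the same fluorobenzaldehyde in both members, whose aldehyde carbon C1 carries a double bond to O9. On the right-hand side of each reaction stands one molecule, with a six-membered ring of five carbons and one oxygen, running C1, C5, C6, C8, C7, O9 and back to C1. Two bonds form, C5-C1 and C7-O9, and they close the ring. C5-C6 drops to a single bond, C8-C7 drops to a single bond, and C1-O9 drops to a single bond. C6-C8 rises to a double bond. The changed group stands on C6 on both sides, so it sits directly on an atom whose bonds change. That atom is next to C5, which carries the new bond to C1, and two bonds from C7, which carries the new bond to O9.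

The structures of reactants and products were optimised once, at B3LYP-D3(BJ)/def2-SVP, and their harmonic frequencies come from that level too; lower means further towards the negative; at 1.0 kcal/mol or less apart, two reaction energies are too close to call; the four reaction energies are computed at B3LYP-D3(BJ)/def2-SVP for the gas phase; either member's reaction energy is a difference between the separate, relaxed molecules of the two sides: right-hand side less left-hand side; each free energy is that of ideal gases at 1 atm and 298.15 K; where two molecules become one, the free motion of two is traded for vibration in one, and the entropy so lost puts the reaction energy in free energy above the electronic one. In electronic energy the reaction energy of the bromo member is -23.2 kcal/mol and that of the formyl member -25.8 kcal/mol, so that the formyl member lies 2.6 kcal/mol lower. The bromo member's reaction energy in free energy amounts to -5.2 kcal/mol, the formyl member's to -7.3 kcal/mol; the two differ by 2.1 kcal/mol, with the formyl member the lower. On paper, the formyl member's reaction forwards and the bromo member's backwards add up to an exchange, whose energy is the formyl member's reaction energy less the bromo member's. From electronic energy to free energy, +18.0 kcal/mol is the shift of the bromo member's reaction energy and +18.5 kcal/mol that of the formyl member's; with its sign, the difference is -2.6 kcal/mol before and -2.1 kcal/mol after the change, 0.5 kcal/mol apart. Within the class (479 counted pairs from 470 reactions), signs aside, the median is 18.9 kcal/mol for a reaction energy's shift and 0.3 kcal/mol for a difference's change, and 0.7 kcal/mol bounds the change in eight pairs out of ten; for the 337 pairs that can be ranked in electronic energy, the ranking in free energy is the same in 317, reversed in none and too close to call in 20; this pair is part of that count. On a further pair from this class, the difference in electronic energy serves as the estimate in free energy, to within 0.7 kcal/mol eight times out of ten; the lower member stays the lower in 317 of 337 pairs that can be ranked; single reaction energies are shifted at least twice as much, 18.9 kcal/mol against 0.3 kcal/mol in the median; agreement between the two settings is counted; the accuracy of the harmonic treatment is a separate matter. The rule, applied to this pair, misses by 0.5 kcal/mol, within the 0.7 kcal/mol allowed; the formyl member stays the lower member, in electronic energy and in free energy.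

How often such an estimate holds was counted on some computed cases of the class; for further cases it may hold less often.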